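Student: How high is the barrier when this methylated carbon ring meets the fluorinated aldehyde, and what does the transition state look like?

Tutor: Begin with what the forecaster could see. It had the structures, the bonds that change, the level and the medium in front of it, and it had no number from the calculation. So let us look at those structures with the same eyes. Here is the reaction as drawn: `C[C:3]1=[CH:9]C[CH:6]=[CH:1]1.FC(F)[CH:4]=[O:7]>>C[C:3]1=[CH:1][C@@H:6]2C[C@H:9]1[C@H:4](C(F)F)[O:7]2`.

As drawn, from left to right, this step is a hetero-Diels-Alder reaction of a diene with a heterodienophile.

Partner A is `C[C:3]1=[CH:9]C[CH:6]=[CH:1]1`, which bears C1, C3, C6 and C9, and partner B is `[O:7]=[CH:4]C(F)F`, which bears C4 and O7.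

Read the drawing slowly. Partner A is a five-membered carbon ring with a methyl group on C3. C9-C3 and C1-C6 are drawn double, the two double bonds are linked through C3-C1, and a methylene group closes the ring between C9 and C6. Partner B carries a difluoromethyl group on C4, and C4 is double-bonded to O7. Two bonds form, C9-C4 and C6-O7. C4-O7 drops to a single bond, C9-C3 and C1-C6 each drop to a single bond, and C3-C1 rises to a double bond.

Now follow the forecaster's thinking. The forecaster reasoned that the methyl group on C3 would push electron density into the diene, with its largest effect on the neighbouring end, C9. It reasoned that the difluoromethyl group would pull density out of the carbonyl and make C4 strongly electrophilic. C9 attacking C4 should then be the main interaction, so that bond should be well along at the transition state. The forecaster expected the oxygen end to trail at a clearly greater distance, since O7 would bond only as charge reached it. The forecaster reasoned that a well matched pair and a diene held ready by the ring should keep the barrier below that of a plain aldehyde with an open-chain diene. The forecaster judged the transition state to be central overall, since C9-C4 would be well formed, C6-O7 barely begun and the step reasonably exothermic.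

Now turn to the calculation, and take the whole path from the two molecules to the product. The path has a single stage.

Look next at the two new bonds. The calculation finds C9-C4 at 1.95 Å at the transition state, against C9-C4 at 1.56 Å at the product end of the path. For this carbon-carbon bond, the blind forecast of 2.05 Å for C9-C4 at the transition state proved 0.10 Å too long, which counts as a hit.

On the oxygen side, the optimised structure has C6-O7 at 2.17 Å, against C6-O7 at 1.46 Å at the product end of the path. The blind forecast of 2.50 Å for C6-O7 at the transition state proved 0.33 Å too long.

A word on the measure for the next question: the charges are IAO charges and the bond orders are of Wiberg's kind, in the IAO basis, at B3LYP-D3(BJ)/def2-SVP. How far have the bonds come at the saddle point? The new bonds carry a bond order of 0.51 for C9-C4 at the transition state and a bond order of 0.28 for C6-O7. In the diene frame the structure has a bond order of 1.39 for C3-C1, a bond order of 1.30 for C9-C3 and a bond order of 1.47 for C1-C6. The old carbonyl stands at a bond order of 1.43 for C4-O7. C9-C4 has made 52% of its change in bond order, and C6-O7 has made 31% of its change in bond order. The two forming bonds have made 41% of their change in bond order on average. The blind forecast that the transition state would be central holds: the saddle point is central.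

That leaves the energies. Here the level is ωB97M-V/def2-TZVP//B3LYP-D3(BJ)/def2-SVP in the gas phase, energies are told in electronic energy and a barrier is measured from the separated molecules, save where something else is named. The step as a whole comes with a reaction energy that comes to -20.4 kcal/mol between the separate, relaxed molecules of the two sides, in electronic energy at ωB97M-V/def2-TZVP//B3LYP-D3(BJ)/def2-SVP in the gas phase.

Before the climb, consider the frontier orbitals of the separate molecules. The calculation places the HOMO of partner A at -5.9 eV at B3LYP-D3(BJ)/def2-SVP and the LUMO of partner B at -1.9 eV at B3LYP-D3(BJ)/def2-SVP. The gap from the HOMO of partner A to the LUMO of partner B at B3LYP-D3(BJ)/def2-SVP, 3.9 eV, is smaller than the gap from the HOMO of partner B to the LUMO of partner A at B3LYP-D3(BJ)/def2-SVP, 7.5 eV.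

Reaching the saddle point takes work on both molecules. The electronic distortion energy of partner B at B3LYP-D3(BJ)/def2-SVP in the gas phase, 15.3 kcal/mol, is smaller than that of partner A, 20.7 kcal/mol. Against that work stands an electronic interaction energy of -29.5 kcal/mol between the two distorted partners at the transition state at B3LYP-D3(BJ)/def2-SVP in the gas phase. The 20.7 kcal/mol of electronic energy to distort partner A, the 15.3 kcal/mol of electronic energy to distort partner B and the electronic interaction energy of -29.5 kcal/mol between them add up to the barrier of 6.5 kcal/mol in electronic energy above the separated molecules at B3LYP-D3(BJ)/def2-SVP in the gas phase.

What about a surrounding medium? Going from the gas phase to a conductor-like polarizable continuum model of acetonitrile at B3LYP-D3(BJ)/def2-SVP, in electronic energy, lowers the barrier, counted from the separated molecules, by 1.3 kcal/mol. Going from the gas phase to a conductor-like polarizable continuum model of toluene at B3LYP-D3(BJ)/def2-SVP, in electronic energy, moves the barrier, counted from the separated molecules, by 0.6 kcal/mol: the two values count as about the same.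

And how much does the method matter for the height of the climb? Level after level on the same structures (the saddle point and the minima on both sides, from B3LYP-D3(BJ)/def2-SVP), the barrier in electronic energy above the separated molecules in the gas phase reads 6.5 kcal/mol at B3LYP-D3(BJ)/def2-SVP, 9.8 kcal/mol at M06-2X/6-311+G(d,p), 9.2 kcal/mol at ωB97X-D/def2-SVP, 13.4 kcal/mol at ωB97X-D/def2-TZVP and 11.2 kcal/mol at ωB97M-V/def2-TZVP. On the height itself, the blind forecast of 20.0 kcal/mol for the barrier in electronic energy above the separated molecules at ωB97M-V/def2-TZVP//B3LYP-D3(BJ)/def2-SVP in the gas phase proved 8.8 kcal/mol too high.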